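In `CC[n:2]1[n:7][c:9](-c2cc(F)cc(F)c2)[o:3][c:4]1=O>>CC[N-:2][N+:7]#[C:9]c1cc(F)cc(F)c1.O=[C:4]=[O:3]`, the bonds to be broken are C9-O3 and N2-C4, and no new sigma bond is drawn between separate atoms. The step drawn here, read from left to right, is a loss of carbon dioxide from a 1,3,4-oxadiazol-2(3H)-one to a nitrile imine. The reactant `CC[n:2]1[n:7][c:9](-c2cc(F)cc(F)c2)[o:3][c:4]1=O` is built on a five-membered ring of N2, N7, C9, O3 and C4. N2 carries an ethyl group and is bonded to N7 and C4. N7 is joined to C9 by a double bond. C9 bears a phenyl ring with two fluorine atoms, both meta to the carbon attached to C9, and its remaining ring bond goes to O3. C4 is a carbonyl carbon: it holds an exocyclic oxygen by a double bond and links O3 to N2. The two bonds to be broken share no atom, and their loss divides the ring into two fragments, one holding C4 and O3, the other holding N2, N7 and C9. In the carbon dioxide `O=[C:4]=[O:3]`, C4-O3 rises to a double bond, and C4 now bears two doubly bonded oxygens. In the nitrile imine `CC[N-:2][N+:7]#[C:9]c1cc(F)cc(F)c1`, C9-N7 rises to a triple bond. C9 now bears the aryl ring and N7 alone, N7 carries a formal positive charge, and N2, still bearing its ethyl group, carries a formal negative charge. The geometries come from B3LYP-D3(BJ)/def2-SVP; the barriers, electronic energies in the gas phase, count from the reactant at its lowest located minimum. -2.8 kcal/mol: by so much this step's barrier moves from B3LYP-D3(BJ)/def2-SVP, 55.9 kcal/mol, to B3LYP-D3(BJ)/def2-TZVP, 53.1 kcal/mol. Eight of ten of the 92 steps of its class computed alike show a move between -3.2 kcal/mol and -2.5 kcal/mol, with a median of -2.8 kcal/mol: this step lies inside that span. With the median of the class added, the barrier at B3LYP-D3(BJ)/def2-SVP met the one at B3LYP-D3(BJ)/def2-TZVP within 0.4 kcal/mol in eight of ten or more of the counted steps; the same sum and allowance serve for a next step computed alike. This step's own barriers, 55.9 kcal/mol at B3LYP-D3(BJ)/def2-SVP and 53.1 kcal/mol at B3LYP-D3(BJ)/def2-TZVP, differ by 2.8 kcal/mol; once the median is added the distance is 0.0 kcal/mol (the sum: 53.1 kcal/mol): within the allowance. None of the 92 steps counted is this step. This step's barrier is better taken from ωB97M-V/def2-TZVP, which on the same geometries gives 62.3 kcal/mol.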